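`CC(C)[C:3]#[N+:9][O-:2].C/[CH:4]=[CH:1]/C(F)(F)F`

Five atoms carry the change: C3, N9 and O2 of `CC(C)[C:3]#[N+:9][O-:2]`, and C1 and C4 of `C/[CH:4]=[CH:1]/C(F)(F)F`. At the saddle point these reacting atoms form a ring of five.

What do the drawn structures require? C3-C1 forms and O2-C4 forms. C3-N9 drops to a double bond, and C1-C4 drops to a single bond. The result is `CC(C)[C:3]1=[N:9][O:2][C@H:4](C)[C@H:1]1C(F)(F)F`, in which C1 bears the trifluoromethyl group, C4 a methyl group and C3 the isopropyl group.

On which structures do the energies rest? The saddle point, the two reactants and the product were each optimised at B3LYP-D3(BJ)/def2-SVP in the gas phase. Every other level is a single point on those same structures. As for the convention, the level is B3LYP-D3(BJ)/def2-SVP in the gas phase and the energies are given in electronic energy, unless something else is named; a barrier is counted from the separated molecules.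

How high is the barrier, and how far does the number depend on the level that is named beside it? Three other levels were applied. The shifts come before the barriers themselves.

What does the change of basis set alone do, with the name of the functional kept? In the calculation, in electronic energy in the gas phase, the change from B3LYP-D3(BJ)/def2-SVP to B3LYP-D3(BJ)/def2-TZVP//B3LYP-D3(BJ)/def2-SVP raises the barrier, counted from the separated molecules, by 4.8 kcal/mol.

What does the other functional do on the geometry's own basis set? Here, in electronic energy in the gas phase, the change from B3LYP-D3(BJ)/def2-SVP to PBE0-D3(BJ)/def2-SVP//B3LYP-D3(BJ)/def2-SVP moves the barrier, counted from the separated molecules, by 0.6 kcal/mol, which counts as about the same.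

What happens when functional and basis set are both exchanged? For this last level, in electronic energy in the gas phase, the change from B3LYP-D3(BJ)/def2-SVP to ωB97X-D/def2-TZVP//B3LYP-D3(BJ)/def2-SVP raises the barrier, counted from the separated molecules, by 8.3 kcal/mol.

Which barriers stand behind these shifts? Taken in the same order of levels, on the geometries optimised at B3LYP-D3(BJ)/def2-SVP, the saddle point's and those of the minima on both sides, the barrier in electronic energy above the separated molecules in the gas phase comes to 6.1 kcal/mol at B3LYP-D3(BJ)/def2-SVP, 11.0 kcal/mol at B3LYP-D3(BJ)/def2-TZVP, 6.7 kcal/mol at PBE0-D3(BJ)/def2-SVP and 14.4 kcal/mol at ωB97X-D/def2-TZVP.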